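Which groups sit on or next to the reacting atoms in `COc1ccc([C:5](=[CH2:3])[CH2:7][O:6][C:1](SC)=[S:9])cc1>>COc1ccc([C:5]([CH2:3][S:9][C:1](SC)=[O:6])=[CH2:7])cc1`?

As drawn, from left to right, this step is a concerted [3,3] rearrangement of an O-allylic thiono compound to the S-allylic thiolo compound.

C5 carries a para-methoxyphenyl group and is bonded to two carbons. C3 is a methylene end joined to C5 by a double bond, and C7 is a methylene group joined to C5 by a single bond. C7 bears O6, and O6 is bonded to C1. C1 carries a methylthio group and is joined to S9 by a double bond.

How are the reacting atoms linked in the reactant? They make an open chain of six: S9, C1, O6, C7, C5, C3. A double bond lies at each end of this chain, and the single bond O6-C7 lies at its centre.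

Which bonds change? S9-C3 forms and joins the two ends of the chain, while O6-C7 breaks. On the sulfur side, C1-O6 rises to a double bond and S9-C1 drops to a single bond. On the carbon side, C7-C5 rises to a double bond and C5-C3 drops to a single bond.

What shape do the reacting atoms take at the saddle point? In the calculation they form a ring of six atoms, and the ring is a boat.

What is new in the product? C3 is now a methylene group bearing S9. C7 is the new methylene end on C5. C1 is a carbonyl carbon, with O6 as its oxygen and two sulfur atoms beside it.

The geometries come from B3LYP-D3(BJ)/def2-SVP; the barriers, electronic energies in the gas phase, count from the reactant at its lowest located minimum.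

Between B3LYP/def2-SVP and B3LYP-D3(BJ)/def2-SVP this step's barrier moves by -1.6 kcal/mol: from 25.9 kcal/mol to 24.3 kcal/mol.

Eight of ten of the 201 steps of its class computed alike show a move between -3.5 kcal/mol and -1.0 kcal/mol, with a median of -2.2 kcal/mol: this step lies inside that span.

The barrier at B3LYP-D3(BJ)/def2-SVP of a next step computed alike is estimated by its barrier at B3LYP/def2-SVP with the class's median added, give or take 1.3 kcal/mol: eight of ten or more of the counted steps lay inside.

With nothing added this step's barriers at B3LYP/def2-SVP and at B3LYP-D3(BJ)/def2-SVP lie 1.6 kcal/mol apart; the sum with the median, 23.7 kcal/mol, is 0.6 kcal/mol off, within the allowance.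

This step is one of the 201 steps counted.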